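`C[B:3](C)[C@H:2]1[CH:7]=[CH:6][C:5](c2ccc(C#N)cc2)=[CH:9]1`

Two substituents mark the ring as drawn: a dimethylboryl group on C2 and a para-cyanophenyl group on C5, in the reaction `C[B:3](C)[C@H:2]1[CH:7]=[CH:6][C:5](c2ccc(C#N)cc2)=[CH:9]1>>C[B:3](C)[C@@H:7]1[CH:2]=[CH:9][C:5](c2ccc(C#N)cc2)=[CH:6]1`. The step drawn here, read from left to right, is a [1,5]-sigmatropic shift of a boryl group around a cyclopentadiene ring. The two sides of this step are mirror images of one molecule, which a drawing without stereo marks does not show: the step is degenerate. The reactant is a cyclopentadiene whose five ring atoms run C2, C7, C6, C5, C9 and back to C2. C2 is its one saturated ring carbon: it bears B3 and one hydrogen and is joined by single bonds to C7 and C9. The ring's two double bonds are C7-C6 and C5-C9, with the single bond C6-C5 between them. C6, C7 and C9 each bear one hydrogen. B3 has three carbon neighbours, two methyl groups and C2, and carries no formal charge. C7, a direct ring neighbour of C2, is the atom that receives the boron. C5 stands two ring bonds from C2 by way of C9 and two ring bonds from C7 by way of C6. B3-C2 breaks and B3-C7 forms. In the product C7 is the saturated ring carbon and bears B3 and one hydrogen, while C2 bears one hydrogen alone. C2-C9 and C6-C5 are the new double bonds, and C7-C6 and C5-C9 each drop to a single bond. Barriers from the reactant at its lowest located minimum, in electronic energy, in the gas phase, on geometries optimised at B3LYP-D3(BJ)/def2-SVP. This step's barrier is 4.8 kcal/mol at B3LYP/def2-SVP and 4.5 kcal/mol at B3LYP-D3(BJ)/def2-SVP: it moves by -0.3 kcal/mol. The moves of 92 steps computed alike in its class have the median +0.1 kcal/mol; eight of ten of those steps lie between -0.9 kcal/mol and +0.8 kcal/mol: this step lies inside that span. At +0.1 kcal/mol the class's median move adds little, so the allowance matters most; on a next step computed alike the B3LYP/def2-SVP barrier and the class's median together estimate the barrier that B3LYP-D3(BJ)/def2-SVP would give, allowance 1.0 kcal/mol: of the steps counted, eight of ten or more bear that out. For this step the sum of 4.8 kcal/mol and the median is 4.9 kcal/mol; the barrier at B3LYP-D3(BJ)/def2-SVP is 4.5 kcal/mol, 0.4 kcal/mol away, within the allowance; without the median the distance is 0.3 kcal/mol; on this step the median added makes the miss larger, not smaller. This step is not among the 92 steps counted.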